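`Br[c:3]1[cH:5][cH:8]o[cH:1]1.C/[CH:7]=[CH:9]/C=[O+]/[B-](F)(F)F`

Two new carbon-carbon bonds have to be made here: C8-C7 forms and C1-C9 forms. No bond is cut outright. The rest is a reshuffle of double bonds: C8-C5 drops to a single bond, C3-C1 drops to a single bond, C7-C9 drops to a single bond, and C5-C3 rises to a double bond.

The partners are the bromofuran `Br[c:3]1[cH:5][cH:8]o[cH:1]1` and the crotonaldehyde unit `C/[CH:7]=[CH:9]/C=[O+]/[B-](F)(F)F`, whose carbonyl oxygen carries a trifluoroborane group. C8 and C1 are the two ring carbons next to the furan oxygen, and the bromine stands on C3. C7 bears the methyl group, and C9 bears the aldehyde carbon with its boron-bound oxygen. Once both new bonds are closed, the furan oxygen bridges C8 and C1, and the product is the bicycle `C[C@@H:7]1[C@H:8]2O[C@H:1]([C:3](Br)=[CH:5]2)[C@H:9]1/C=[O+]/[B-](F)(F)F`, with the bromine on the remaining double bond.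

At the saddle point the reacting atoms form a ring of six atoms. The approach is exo, the enal is s-trans, and the boron is anti.

For somebody who wants to use such a result, the practical questions come next. How high is the climb from the two separate molecules to this saddle point? How does the quoted number depend on the level named beside it? What does the product side look like at each of these levels?

One convention comes before any energy: the level is B3LYP-D3(BJ)/def2-SVP in the gas phase and the energies are given in electronic energy, unless something else is named; a barrier is counted from the separated molecules. The saddle point and the minima on both sides were optimised at that level, and every other level is a single point on those structures.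

As for the climb, the barrier in electronic energy above the separated molecules in the gas phase, always with the saddle point and the minima on both sides as optimised at B3LYP-D3(BJ)/def2-SVP, comes to 7.7 kcal/mol at B3LYP-D3(BJ)/def2-SVP, 7.1 kcal/mol at B3LYP-D3(BJ)/6-31G(d), 9.6 kcal/mol at M06-2X/6-31G(d) and 12.9 kcal/mol at ωB97M-V/def2-TZVP.

Now the product side, in the same order of levels. The geometry's own level yields a -5.6 kcal/mol reaction energy in electronic energy between the separate, relaxed molecules of the two sides at B3LYP-D3(BJ)/def2-SVP in the gas phase. With the other basis set comes a -7.6 kcal/mol reaction energy in electronic energy between the separate, relaxed molecules of the two sides at B3LYP-D3(BJ)/6-31G(d)//B3LYP-D3(BJ)/def2-SVP in the gas phase. The next level returns a -11.9 kcal/mol reaction energy in electronic energy between the separate, relaxed molecules of the two sides at M06-2X/6-31G(d)//B3LYP-D3(BJ)/def2-SVP in the gas phase. The remaining one has a -10.4 kcal/mol reaction energy in electronic energy between the separate, relaxed molecules of the two sides at ωB97M-V/def2-TZVP//B3LYP-D3(BJ)/def2-SVP in the gas phase.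

What remains is the distance of each barrier from that of the geometry's own level. Beginning with the change of basis set alone, in electronic energy in the gas phase, the change from B3LYP-D3(BJ)/def2-SVP to B3LYP-D3(BJ)/6-31G(d)//B3LYP-D3(BJ)/def2-SVP moves the barrier, counted from the separated molecules, by 0.5 kcal/mol, which counts as about the same. Next, in electronic energy in the gas phase, the change from B3LYP-D3(BJ)/def2-SVP to M06-2X/6-31G(d)//B3LYP-D3(BJ)/def2-SVP raises the barrier, counted from the separated molecules, by 1.9 kcal/mol. Finally, in electronic energy in the gas phase, the change from B3LYP-D3(BJ)/def2-SVP to ωB97M-V/def2-TZVP//B3LYP-D3(BJ)/def2-SVP raises the barrier, counted from the separated molecules, by 5.2 kcal/mol.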